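The forecaster had the structures, the bonds that change, the level and the medium. It had no energy, no length and no other number from the calculation.

The reaction as drawn is `CC(=O)O[C:3]1=[CH:8][C:2](=O)[C@H:4]1Cl>>CC(=O)O/[C:3]([CH:8]=[C:2]=O)=[CH:4]/Cl`. The step drawn here, read from left to right, is an electrocyclic ring opening of a cyclobutenone to a vinylketene.

The reactant holds a four-membered ring. C2 is the carbonyl carbon, C3 carries the acetoxy group, C8 carries a hydrogen, and C4 carries the chlorine and a hydrogen. C2-C4 breaks, C3-C4 rises to a double bond, C8-C3 drops to a single bond, and C2-C8 rises to a double bond, which makes C8 part of the ketene.

What should the barrier be? The forecaster reasoned that the chlorine would end up on the same side of the new double bond as C8. It inferred that the chlorine would turn inward as the ring opened, and that the hydrogen would turn outward. The forecaster argued that a halogen with lone pairs should resist that inward turn. The forecaster reasoned that the acetoxy group would not change the barrier drastically. The forecaster concluded that the barrier would sit above that of the unsubstituted parent by the inward penalty.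

Where should the transition state stand? The forecaster expected the step to be only modestly exothermic. It concluded that the transition state should stand near the middle of the coordinate. It expected the breaking C2-C4 bond to be stretched to a length between a normal single bond and a separated pair.

How high is the climb? Energies are given in electronic energy with zero-point energy at ωB97M-V/def2-TZVP//B3LYP-D3(BJ)/def2-SVP in the gas phase, unless something else is named, and a barrier is counted from the minimum at the reactant end of the path. The path has a single stage, with a saddle point that carries a single imaginary frequency of 523i cm-1. Over that path the calculation arrives at a barrier of 31.2 kcal/mol in electronic energy with zero-point energy above the minimum at the reactant end of the path at ωB97M-V/def2-TZVP//B3LYP-D3(BJ)/def2-SVP in the gas phase. The blind forecast of 32.0 kcal/mol for the barrier in electronic energy with zero-point energy above the minimum at the reactant end of the path at ωB97M-V/def2-TZVP//B3LYP-D3(BJ)/def2-SVP in the gas phase was 0.8 kcal/mol too high, which counts as a hit. The step closes with a reaction energy in electronic energy with zero-point energy between the minima at the two ends of the path at ωB97M-V/def2-TZVP//B3LYP-D3(BJ)/def2-SVP in the gas phase that comes to 1.2 kcal/mol.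

How long is the breaking bond at the top of the climb? The optimised reactant has a C2-C4 distance of 1.58 Å at the reactant end of the path, and the saddle point has a C2-C4 distance of 2.17 Å at the transition state. The forecast of 2.15 Å for C2-C4 was 0.02 Å too short, which counts as a hit.

What is the state of the bonds and atoms there? For this question, the bond orders are of Wiberg's kind, in the IAO basis and the charges are IAO charges, at B3LYP-D3(BJ)/def2-SVP. The charges on the two ends of the opening bond come next. The path opens with C2 with a charge of 0.37 e at the reactant end of the path and C4 with a charge of -0.16 e. The saddle point carries C2 with a charge of 0.42 e at the transition state and C4 with a charge of -0.28 e.

Now the bonds themselves. The opening ring shows C2-C4 with a bond order of 0.37. C2-C4 has made 62% of its change in bond order. The other three changing bonds appear as C2-C8 with a bond order of 1.34, C3-C4 with a bond order of 1.29 and C8-C3 with a bond order of 1.34. The blind forecast that the transition state would be central does not hold: the transition state is late.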